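`C[N:8]([C:3]#N)[N:4]=[O:7]>>C/[N:8]=[N+:4](\[O-:7])[C:3]#N`

Of the bond that the cyano carbon makes to the nitroso nitrogen and the bond that it gives up to the methyl-bearing nitrogen, which has come furthest at the transition state?

As drawn, the reactant is an amine nitrogen that bears a methyl group, a cyano group and a nitroso group. In the product the cyano group sits on the nitrogen that also holds the oxygen, drawn with a formal positive charge beside a negative oxygen. N4-C3 forms and N8-C3 breaks.

Bond by bond, the Wiberg order (IAO basis, at B3LYP-D3(BJ)/def2-SVP) at the reactant end of the path, then at the transition state, then at the product end: N4-C3 0.00, 0.73, 0.99; N8-C3 1.15, 0.55, 0.02; N4-O7 1.79, 1.51, 1.33; N8-N4 1.14, 1.26, 1.48.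

C3 is the cyano carbon, the atom that changes its neighbour, and among the bonds that form or break the one furthest along at the transition state is N4-C3, which forms, at 74% of its change in bond order; the one least far along is N8-C3, which breaks, at 53%.

The synchronicity at the transition state is 0.84: it is counted only over the bonds that form or break (N4-C3 and N8-C3), not over those that only change their order, and 1 would mean that all of them have gone through the same share of their change in bond order.

The transition state has a single imaginary frequency of 611i cm-1; of the stretching of the two forming and breaking bonds in that mode N8-C3 makes up the largest share, 73%.

The IAO charges on the labelled atoms, at B3LYP-D3(BJ)/def2-SVP, in e, again at the reactant end of the path, the transition state and the product end: O7 -0.28, -0.32, -0.41; N4 0.16, 0.32, 0.39; C3 0.20, 0.19, 0.21; N8 -0.05, -0.11, -0.20.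

N4 is the nitrogen of the nitroso group, joined to the oxygen O7 on one side and to the amine nitrogen N8 on the other. In the calculation the largest shift toward positive charge among the labelled atoms on the way to the transition state is N4's: 0.16 e.

Reactant end of the path, transition state, product end: in that order, the sum of the Wiberg orders of the changing bonds that end at one atom: N4 (N4-C3, N4-O7 and N8-N4): 2.93, 3.50, 3.80, the transition state's neither the lowest nor the highest of the three by as much as 0.10.

For the passage of the cyano group from one nitrogen to its neighbour the calculation finds a 70.3 kcal/mol barrier in electronic energy above the minimum at the reactant end of the path at ωB97M-V/def2-TZVP//B3LYP-D3(BJ)/def2-SVP in the gas phase.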